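`Clc1ccccc1[CH2:7]/[CH:6]=[CH:10]\[CH:8]=[CH:2]/[CH:4]=[CH2:3]>>Clc1ccccc1/[CH:7]=[CH:6]/[CH:10]=[CH:8]\[CH:2]=[CH:4]/[CH3:3]`

`Fc1ccc([CH2:7]/[CH:6]=[CH:10]\[CH:8]=[CH:2]/[CH:4]=[CH2:3])cc1>>Fc1ccc(/[CH:7]=[CH:6]/[CH:10]=[CH:8]\[CH:2]=[CH:4]/[CH3:3])cc1`

The two reactions shown share their class: either one, taken from left to right as drawn, is a [1,7]-sigmatropic hydrogen shift.

Common to the 2-chlorophenyl member and the 4-fluorophenyl member is an open chain of seven carbon atoms, running C7, C6, C10, C8, C2, C4, C3, and each reaction changes the same bonds on it. On the left-hand side of each reaction, C7 is a methylene carbon that carries the ring and H7, and C3 is a terminal methylene carbon; the chain has its three double bonds at C6-C10, C8-C2 and C4-C3. On the right-hand side, C3 is the carbon of a methyl group. H7-C3 forms and H7-C7 breaks. Each of C7-C6, C10-C8 and C2-C4 rises to a double bond, and each of C6-C10, C8-C2 and C4-C3 drops to a single bond. The one group changed from member to member is the ring on C7, an atom whose bonds change, and it stands there on both sides. In the 2-chlorophenyl member, chlorine sits on the ring carbon next to the one bonded to C7; in the 4-fluorophenyl member, fluorine sits on the ring carbon opposite that one, further off.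

Which member has the lower, that is the more negative, reaction energy is said only for differences above 1.0 kcal/mol; what is compared throughout is the electronic reaction energy at B3LYP-D3(BJ)/def2-SVP; for both members the reaction energy is taken between the reactant and the product, each at its lowest located minimum, right-hand side less left-hand side; the same structures, those optimised in the gas phase, are used in both media.

The reaction energies in the gas phase are -6.4 kcal/mol (the 2-chlorophenyl member) and -7.8 kcal/mol (the 4-fluorophenyl member): the 4-fluorophenyl member is lower in reaction energy by 1.4 kcal/mol.

For the reaction energy in a conductor-like polarizable continuum model of toluene the calculation returns -6.3 kcal/mol for the 2-chlorophenyl member and -7.9 kcal/mol for the 4-fluorophenyl member: the 4-fluorophenyl member is lower in reaction energy by 1.6 kcal/mol.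

The difference, the 4-fluorophenyl member's reaction energy less the 2-chlorophenyl member's, is itself a reaction energy: that of a formal exchange, the 4-fluorophenyl member's reaction run forwards and the 2-chlorophenyl member's run backwards.

Putting the conductor-like model of toluene in place of the gas phase shifts the 2-chlorophenyl member's reaction energy by +0.1 kcal/mol and the 4-fluorophenyl member's by -0.1 kcal/mol; that takes the difference from -1.4 kcal/mol to -1.6 kcal/mol: a change of 0.2 kcal/mol.

From 63 reactions of this class 140 pairs were formed and counted: this change of medium shifts a reaction energy by 0.1 kcal/mol and the difference within a pair by 0.1 kcal/mol, median sizes; in eight pairs out of ten the difference changes by at most 0.3 kcal/mol; of 90 pairs with a lower member in the gas phase, that member is still the lower in the conductor-like model of toluene in 88, the other one in none, and the call is too close in 2; this pair was itself counted.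

Looking ahead to the next pair of this class, the difference in the gas phase is kept as the estimate in the conductor-like model of toluene, with 0.3 kcal/mol either way covering eight cases out of ten; the lower member stays the lower in 88 of 90 pairs that can be ranked; single reaction energies are shifted no more than differences in this class: 0.1 kcal/mol against 0.1 kcal/mol in the median; what is measured is the change of medium, not the error of the continuum model.

This pair: a change of 0.2 kcal/mol in the difference, within the 0.3 kcal/mol that covers eight pairs in ten; the ranking is the same both times: the 4-fluorophenyl member lies lower in the gas phase and in the conductor-like model of toluene.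

How often such an estimate holds was counted on some computed cases of the class; for further cases it may hold less often.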